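What exactly comes apart when this ring gives up carbon monoxide, and what margin do I keep on the numbers for such a step?

Good question; let us take it slowly and start with the left side, `COCc1ccc([C:5]2=[CH:7][C:10](=[O:8])[C:3](=[O:2])[O:6]2)cc1`. The heterocycle is a five-membered ring that holds one oxygen atom. Inside it, C3 carries the carbonyl oxygen O2 and stands between the ring oxygen O6 and C10. C10 carries the carbonyl oxygen O8 and is bonded on to C7. C7 bears one hydrogen and is drawn with a double bond to C5, and C5, bonded to O6 as well, bears a benzene ring with a methoxymethyl group para to it. The whole step as drawn is `COCc1ccc([C:5]2=[CH:7][C:10](=[O:8])[C:3](=[O:2])[O:6]2)cc1>>COCc1ccc([C:5]([CH:7]=[C:10]=[O:8])=[O:6])cc1.[C-:3]#[O+:2]`.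

The step drawn here, read from left to right, is a loss of carbon monoxide from a furan-2,3-dione to an alpha-oxoketene.

Now read across the arrow. Two bonds break, O6-C3 and C3-C10, and no new bond joins two atoms that were apart. Breaking O6-C3 opens the ring, and breaking C3-C10 releases C3 from the chain. The right side holds two molecules. The first is `COCc1ccc([C:5]([CH:7]=[C:10]=[O:8])=[O:6])cc1`, an open chain. In it O6-C5 rises to a double bond, which gives a ketone at C5 beside the benzene ring. C7-C5 drops to a single bond, and C10-C7 rises to a double bond. C10 now has C7 and O8 as its two partners, each through a double bond, and this carbon is the ketene end of the chain. The second molecule is `[C-:3]#[O+:2]`, where C3-O2 is drawn as a triple bond, with a formal negative charge on C3 and a formal positive charge on O2.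

All energies are electronic energies in the gas phase; reaction energies are differences between the separate, relaxed molecules of the two sides; the geometries come from B3LYP-D3(BJ)/def2-SVP and stay the same at both levels.

From B3LYP-D3(BJ)/def2-SVP to B3LYP-D3(BJ)/def2-TZVP this step's reaction energy goes from 22.7 kcal/mol to 16.2 kcal/mol; that is a shift of -6.5 kcal/mol.

In this class, with 350 steps counted, the shift has a median of -6.6 kcal/mol, eight of ten from -7.7 kcal/mol to -6.1 kcal/mol; this step, one of those counted, lies inside that span.

On a further step of the class, the estimate of the reaction energy at B3LYP-D3(BJ)/def2-TZVP is the value at B3LYP-D3(BJ)/def2-SVP less 6.6 kcal/mol; the margin is 1.1 kcal/mol, that span's farthest reach from its median; that margin is on the change of level alone.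

For this step the rule yields 22.7 kcal/mol less 6.6 kcal/mol, that is 16.1 kcal/mol; the value computed at B3LYP-D3(BJ)/def2-TZVP is 16.2 kcal/mol, 0.1 kcal/mol away, inside the margin.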